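The first thing the forecaster thought on seeing `c1(F)c(cccc1)COc1ccc(C[N:1](CCC[CH2:9][Br:2])[C@@H]2C(NCC2)=O)cc1>>c1(ccc(C[N+:1]2([C@@H]3C(NCC3)=O)[CH2:9]CCC2)cc1)OCc1ccccc1F.[Br-:2]` was that the nitrogen would attack the carbon bearing bromine from the back side.

What happens here is a displacement of bromide by an amine of the same chain, which closes a ring.

Reading the drawing for my own notes: in the reactant N1 is a neutral tertiary nitrogen. It carries a carbon of the five-membered lactam ring, a benzyl group whose aryl ring bears a fluorobenzyl ether, and a chain of four carbons that ends at C9 with Br2 attached. Two bonds change: N1-C9 forms and C9-Br2 breaks. The products are a cation with a five-membered ammonium ring and a bromide ion.

The forecaster reasoned that charge would separate as an ion pair formed. The forecaster pictured a late transition state because nothing around the molecule would ease that separation. It expected a stretched carbon-bromine bond and a new nitrogen-carbon bond past the middle of its change. It thought the four-carbon tether would suit this ring size. It also reasoned that the short chain would keep nitrogen, carbon and bromine off a straight line at some cost in energy. It expected the neighbouring carbonyl to weaken the nitrogen lone pair as a nucleophile, which should add to the barrier. Bromide should be a good leaving group. The forecaster thought the departing bromide could stay close to the developing ammonium centre and that this internal support would hold the barrier down. The forecaster concluded with one figure for the barrier and one for each changing bond at the saddle point.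

Now the calculation. Both energies and geometries come from the neural network potential OrbMol v2. For everything that comes next, barriers count from the reactant-side minimum, in gas-phase electronic energy, except where stated.

For the climb itself the computation gives a barrier of 24.2 kcal/mol. The blind forecast of 26.0 kcal/mol for the barrier was 1.8 kcal/mol too high. Setting the two sides against each other yields a reaction energy that comes to -0.7 kcal/mol between the path's two minima, the products staying together as an ion pair. A single starting conformer underlies the barrier.

How far have the two bonds changed at the saddle point? Wiberg bond orders stem from GFN2-xTB. The computed structure has N1-C9 with a bond order of 0.29 at the transition state beside C9-Br2 with a bond order of 0.59. By bond order, the guess that N1-C9 would be past the middle of its change did not hold, and the saddle point lies earlier than forecast.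

Lengths now, with the breaking bond taken up here. The optimised structures have a C9-Br2 distance of 1.95 Å at the reactant end and C9-Br2 measuring 2.44 Å at the saddle point. The guess of 2.55 Å for C9-Br2 turned out 0.11 Å too long.

The forming bond is what remains. Its computed values are N1-C9 measuring 1.51 Å in the path's last minimum and N1-C9 measuring 2.08 Å at the transition state. The forecast of 2.03 Å for N1-C9 proved 0.05 Å too short. The potential stands in for ωB97M-V in def2-TZVPD.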